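`CC(C[CH:8](C)N)[CH:6]=O`

A: The ring in which the bonds change has four atoms at the saddle point, C8, H8, H6 and C6, in the reaction `CC(C[CH:8](C)N)[CH:6]=O>>CC1C[C:8](C)(N)[C:6]1=O.[H][H]`.

B: Read the left side for me. What sits on those two carbons?

A: C6 is the carbonyl carbon and carries H6. C8 carries a methyl group, the amino group and H8. Two carbons link them, one with a methyl group and one methylene. C8-H8 breaks, C6-H6 breaks, H8-H6 forms and C8-C6 forms.

B: So two bonds break and two form in this step. The product `CC1CC(C)(N)C1=O` has a ring of four carbons, and `[H][H]` leaves. Where do the structures of the path come from?

A: The saddle point and the minima on both sides were optimised at B3LYP-D3(BJ)/def2-SVP. Every other level here is a single point on those geometries.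

B: Then three questions stay open. How high is the barrier at the level of the geometries? What does each single point give for it? And what happens to the reaction energy from level to level?

A: Let us fix the terms: energies are given in electronic energy at B3LYP-D3(BJ)/def2-SVP in the gas phase, unless something else is named, and a barrier is counted from the minimum at the reactant end of the path. For this four-atom saddle point, the calculation finds an 87.2 kcal/mol barrier in electronic energy above the minimum at the reactant end of the path at B3LYP-D3(BJ)/def2-SVP in the gas phase. Between the two ends it has a reaction energy in electronic energy between the minima at the two ends of the path at B3LYP-D3(BJ)/def2-SVP in the gas phase that comes to 27.2 kcal/mol.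

B: Take the levels one functional after another. What does the first single point give?

A: That single point gives an 88.8 kcal/mol barrier in electronic energy above the minimum at the reactant end of the path at B3LYP/def2-SVP//B3LYP-D3(BJ)/def2-SVP in the gas phase. For the two ends of the path, the same energies yield a reaction energy in electronic energy between the minima at the two ends of the path at B3LYP/def2-SVP//B3LYP-D3(BJ)/def2-SVP in the gas phase that comes to 26.9 kcal/mol. Set against B3LYP-D3(BJ)/def2-SVP, B3LYP/def2-SVP//B3LYP-D3(BJ)/def2-SVP raises the barrier, counted from the minimum at the reactant end of the path, by 1.5 kcal/mol, both in electronic energy in the gas phase.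

B: Now a different functional and a different basis set. What comes out there?

A: Here the saddle point stands at a 92.6 kcal/mol barrier in electronic energy above the minimum at the reactant end of the path at M06-2X/def2-TZVP//B3LYP-D3(BJ)/def2-SVP in the gas phase. The reaction itself has a reaction energy in electronic energy between the minima at the two ends of the path at M06-2X/def2-TZVP//B3LYP-D3(BJ)/def2-SVP in the gas phase that comes to 27.6 kcal/mol. Set against B3LYP-D3(BJ)/def2-SVP, M06-2X/def2-TZVP//B3LYP-D3(BJ)/def2-SVP raises the barrier, counted from the minimum at the reactant end of the path, by 5.4 kcal/mol, both in electronic energy in the gas phase.

B: That leaves one more single point. What are its two energies, and what is its shift?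

A: On the same set of geometries, this single point gives a 91.7 kcal/mol barrier in electronic energy above the minimum at the reactant end of the path at ωB97M-V/def2-TZVP//B3LYP-D3(BJ)/def2-SVP in the gas phase. The step as a whole has a reaction energy in electronic energy between the minima at the two ends of the path at ωB97M-V/def2-TZVP//B3LYP-D3(BJ)/def2-SVP in the gas phase that comes to 26.5 kcal/mol. Set against B3LYP-D3(BJ)/def2-SVP, ωB97M-V/def2-TZVP//B3LYP-D3(BJ)/def2-SVP raises the barrier, counted from the minimum at the reactant end of the path, by 4.5 kcal/mol, both in electronic energy in the gas phase.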